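`C1CO[B:1]([CH2:6][CH:5]=[CH2:8])O1.C=C[CH:4]=[O:2]`

The boron atom B1 of `[CH2:8]=[CH:5][CH2:6][B:1]1OCCO1` sits in a five-membered ring, with an oxygen atom on each side of it in that ring, and it also carries a three-carbon chain through the methylene carbon C6. That chain runs on to C5 and ends in the methylene end C8. In `C=C[CH:4]=[O:2]`, the aldehyde carbon C4 bears the oxygen O2 and has a vinyl group next to it. Comparing these structures with `[CH2:6]=[CH:5][CH2:8][C@H:4](C=C)[O:2][B:1]1OCCO1` settles the bookkeeping: two bonds form and one breaks. C8-C4 is a new bond, B1-O2 is a new bond, and C6-B1 is lost. C5-C6 rises to a double bond, C8-C5 drops to a single bond, and O2-C4 drops to a single bond. In the calculation, the reacting atoms at the transition state form a ring of six atoms, in a boat shape.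

A sceptic asks several things before accepting any barrier for this step. Which kind of energy is quoted? Counted from where? At which level, and in which medium? How far does the figure move when one of these choices changes?

The terms have to be fixed at the outset: unless something else is named, an energy here is an electronic energy at ωB97M-V/def2-TZVP on geometries from B3LYP-D3(BJ)/def2-SVP in the gas phase, and a barrier is counted from the separated molecules. On that footing the step has a barrier of 15.0 kcal/mol in electronic energy above the separated molecules at ωB97M-V/def2-TZVP//B3LYP-D3(BJ)/def2-SVP in the gas phase.

Is that bare figure the whole account? The next rung of the ladder brings a barrier of 16.8 kcal/mol in electronic energy with zero-point energy above the separated molecules at ωB97M-V/def2-TZVP//B3LYP-D3(BJ)/def2-SVP in the gas phase. Above it stands a barrier of 15.5 kcal/mol in enthalpy above the separated molecules at ωB97M-V/def2-TZVP//B3LYP-D3(BJ)/def2-SVP in the gas phase.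

The free energy of activation is the difference in free energy between the saddle point and the starting molecules in their chosen standard state. The calculation places here a barrier of 32.3 kcal/mol in free energy (harmonic, 1 atm) above the separated molecules at ωB97M-V/def2-TZVP//B3LYP-D3(BJ)/def2-SVP in the gas phase. What happens when the low modes get a different treatment? The answer is a barrier of 31.5 kcal/mol in free energy (low modes after Grimme, 1 atm) above the separated molecules at ωB97M-V/def2-TZVP//B3LYP-D3(BJ)/def2-SVP in the gas phase. And the standard state? The step carries a barrier of 30.4 kcal/mol in free energy (harmonic, 1 M) above the separated molecules at ωB97M-V/def2-TZVP//B3LYP-D3(BJ)/def2-SVP in the gas phase, and beside it a barrier of 29.6 kcal/mol in free energy (low modes after Grimme, 1 M) above the separated molecules at ωB97M-V/def2-TZVP//B3LYP-D3(BJ)/def2-SVP in the gas phase.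

Now the same scrutiny goes to the method, with the structures held in place. On the geometries optimised at B3LYP-D3(BJ)/def2-SVP, the saddle point's and those of the minima on both sides, the barrier in electronic energy above the separated molecules in the gas phase comes to 7.4 kcal/mol at B3LYP-D3(BJ)/def2-SVP, 8.0 kcal/mol at M06-2X/6-31G(d), 9.7 kcal/mol at PBE0-D3(BJ)/def2-TZVP and 15.0 kcal/mol at ωB97M-V/def2-TZVP. Two of these values can be set directly against the level of the geometries. In electronic energy in the gas phase, the change from B3LYP-D3(BJ)/def2-SVP to M06-2X/6-31G(d)//B3LYP-D3(BJ)/def2-SVP moves the barrier, counted from the separated molecules, by 0.6 kcal/mol, which counts as about the same. In electronic energy in the gas phase, the change from B3LYP-D3(BJ)/def2-SVP to PBE0-D3(BJ)/def2-TZVP//B3LYP-D3(BJ)/def2-SVP raises the barrier, counted from the separated molecules, by 2.4 kcal/mol.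

One test remains: what does a continuum medium do, and does the choice of model count? Going from the gas phase to a conductor-like polarizable continuum model of acetonitrile at B3LYP-D3(BJ)/def2-SVP, in electronic energy, raises the barrier, counted from the separated molecules, by 1.9 kcal/mol. Going from the gas phase to the SMD (solvation model based on density) continuum model of acetonitrile at B3LYP-D3(BJ)/def2-SVP, in electronic energy, raises the barrier, counted from the separated molecules, by 1.9 kcal/mol. Going from the gas phase to a conductor-like polarizable continuum model of toluene at B3LYP-D3(BJ)/def2-SVP, in electronic energy, raises the barrier, counted from the separated molecules, by 1.1 kcal/mol. Going from the gas phase to the SMD (solvation model based on density) continuum model of toluene at B3LYP-D3(BJ)/def2-SVP, in electronic energy, raises the barrier, counted from the separated molecules, by 1.4 kcal/mol.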